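`Cl/[CH:9]=[CH:6]\[CH2:5][N:2]=[N+:3]=[N-:1]`

A: What happens to the barrier of this azide shift when the group on C9 goes from tert-butyl to chloro?

B: Draw the step before you answer.

A: The chloro member is `Cl/[CH:9]=[CH:6]\[CH2:5][N:2]=[N+:3]=[N-:1]>>Cl[C@@H:9]([N:1]=[N+:3]=[N-:2])[CH:6]=[CH2:5]`, and the tert-butyl member is `CC(C)(C)/[CH:9]=[CH:6]\[CH2:5][N:2]=[N+:3]=[N-:1]>>CC(C)(C)[C@H:9]([CH:6]=[CH2:5])[N:1]=[N+:3]=[N-:2]`, with the same atom labels. In each reactant C6 and C9 share a double bond, and C5 is a methylene carbon that holds the azide group through N2. In the same step N1-C9 forms and N2-C5 breaks. C5-C6 rises to a double bond and C6-C9 drops to a single bond. N3 stays in the middle of the three nitrogens.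

B: Where does the varied group sit relative to those bonds?

A: On C9 itself, an atom that gains a bond. C5, at the other end of the three-carbon chain, carries the same two hydrogens in both members. Nothing else differs between the two.

B: Then the open questions are these. Does the barrier move, does N1-C9 at the changed carbon keep pace with N2-C5, and where does the step end?

A: The barrier to begin with. In the calculation, barriers are counted from the reactant at its lowest located minimum; unless something else is named they are given in electronic energy, in the gas phase, at ωB97M-V/def2-TZVP//B3LYP-D3(BJ)/def2-SVP. Computed for this pair, going from the tert-butyl member to the chloro member raises the barrier in electronic energy above the reactant at its lowest located minimum at ωB97M-V/def2-TZVP//B3LYP-D3(BJ)/def2-SVP in the gas phase by 4.1 kcal/mol, from 26.4 kcal/mol to 30.5 kcal/mol.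

B: Now each transition state. The group stands on C9. The bond to ask about next is N1-C9: how far has it come against N2-C5 in each member?

A: The charges are IAO charges and the bond orders are of Wiberg's kind, in the IAO basis, at B3LYP-D3(BJ)/def2-SVP. At the transition state of the tert-butyl member, N1-C9 is less advanced than N2-C5, and N2-C5 is further along than N1-C9 at the transition state of the chloro member.

B: Where do those saddle points lie along the path?

A: Along the path, the transition state is central in both members.

B: What charge does C9 itself carry there?

A: Read at that atom, the charge on C9 at the transition state of the chloro member, -0.06 e, is more negative than that at the transition state of the tert-butyl member, -0.02 e.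

B: And the other reacting atoms, the progress of the bonds, the evenness of their change?

A: For those, the two members are about the same in the mean share of their change in bond order that the two forming and breaking bonds have made, the charge on N1, the charge on N2, the charge on C5 and the synchronicity, all at the transition state.

B: Where does each step end?

A: The reaction energy in electronic energy between the separate, relaxed molecules of the two sides at ωB97M-V/def2-TZVP//B3LYP-D3(BJ)/def2-SVP in the gas phase for the tert-butyl member, -4.3 kcal/mol, is lower than that for the chloro member, -0.3 kcal/mol.

B: Last, the barriers at the geometry's own level?

A: There, the barrier in electronic energy above the reactant at its lowest located minimum at B3LYP-D3(BJ)/def2-SVP in the gas phase for the tert-butyl member, 24.3 kcal/mol, is lower than that for the chloro member, 28.4 kcal/mol.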